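The question is which bonds change in the step `C1CC([C:4]([O:1][CH2:5][CH:3]=[CH2:2])=[CH2:6])C1>>C1CC([C:4](=[O:1])[CH2:6][CH2:2][CH:3]=[CH2:5])C1` and how high its barrier is.

At the transition state the reacting atoms form a ring of six, C6, C4, O1, C5, C3 and C2, in a boat shape. To see where these atoms come from, read the reactant `[CH2:2]=[CH:3][CH2:5][O:1][C:4](=[CH2:6])C1CCC1` along its chain. C4 carries the cyclobutyl ring and the oxygen O1, and a double bond joins it to the methylene end C6. O1 is also bonded to the methylene carbon C5. C5 is bonded to C3, and a double bond joins C3 to the methylene end C2. The oxygen therefore links a vinyl unit, C6 and C4, to an allyl unit, C5, C3 and C2. The cyclobutyl ring stands on C4 as a spectator, and none of its bonds changes.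

Five bonds link the six atoms of this chain: C6-C4, C4-O1, O1-C5, C5-C3 and C3-C2. All five change, and the remaining change joins the two ends of the chain. The new bond C6-C2 forms, and in the same step O1-C5 breaks. C4-O1 rises to a double bond, and C5-C3 rises to a double bond. C6-C4 drops to a single bond, and C3-C2 drops to a single bond.

The product `[CH2:5]=[CH:3][CH2:2][CH2:6][C:4](=[O:1])C1CCC1` is a ketone. C4 carries the cyclobutyl ring, the carbonyl oxygen O1 and the carbon C6. From C6 the chain runs through C2 to C3, and a double bond joins C3 to the methylene end C5. The allyl unit is thus attached through C2 in the product and through C5 in the reactant. No hydrogen changes its atom, and neither structure as drawn bears a formal charge.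

Each number in a solvent rests on single points at the gas-phase geometries, in electronic energy at B3LYP-D3(BJ)/def2-SVP, and is set against the gas phase; the barrier is counted from the minimum at the reactant end of the path; up to 0.5 kcal/mol counts as about the same. For this rearrangement the calculation gives a barrier of 30.6 kcal/mol in the gas phase. In the conductor-like model acetonitrile lowers the barrier by 1.3 kcal/mol and toluene lowers it by 0.6 kcal/mol. In SMD acetonitrile lowers the barrier by 1.0 kcal/mol and toluene lowers it by 0.6 kcal/mol. For each solvent the two continuum models, the conductor-like one and SMD, give barriers within 0.5 kcal/mol of each other. Charges are IAO charges. The labelled atoms are the six of the chain as drawn, C6, C4, O1, C5, C3 and C2, and at them C6-C2 forms, O1-C5 breaks, C4-O1 and C5-C3 rise to double bonds, and C6-C4 and C3-C2 drop to single bonds. The labelled atoms bear 0.14 e more charge, whatever its sign, at the transition state than at the reactant end of the path. In every 100 steps computed alike whose labelled atoms bear over 0.10 e more charge, signs aside, at the transition state, acetonitrile in the conductor-like model lowers the barrier in 64, raises it in 16 and leaves it about the same in 20: this step belongs to the 64 with the lower barrier; in SMD acetonitrile lowers this step's barrier.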